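How high is the barrier of this step? Take the drawing first.

`c1ccc2c(c1)C[C@@H](CN1CCCCC1)[C:3]2=[O:6].[IrH+:4]<-1<-2<-3<-4<-5(<-[c]6([c-]4([c]3(C)[c]1(C)[c]62C)C)C)[O:5]CC[NH:1]5C>>c1ccc2c(c1)C[C@@H](CN1CCCCC1)[C@H:3]2[OH:6].[Ir+:4]<-1<-2<-3<-45(<-[c-]6(C)[c]1(C)[c]2(C)[c]3([c]64C)C)[O:5]CC[N:1]5C`

What happens here is the reduction of a carbonyl group by an iridium hydride and the amine bound beside it. An arrow in the drawing marks a ligand atom that lends electrons to the metal, and arrows from neighbouring carbons stand for one side-on hold. Energies and coordinates were produced by a neural network potential, OrbMol v2. What sits on the metal? The ligands of Ir4 at the start include pentamethylcyclopentadienyl and an amino alkoxide. N1 and O5, each bonded to Ir4, are joined by a chain of two carbons, N1 also holds a methyl group and H1, and H4 sits on Ir4. The charges drawn on the metal and on its ring cancel, and the complex is neutral. The ketone C3-O6 belongs to a ring fused to a benzene ring, and the neighbouring ring carbon carries a methylene arm ending in a piperidine ring. The two drawn molecules lie together as a single complex at the start and at the end. What changes? In the drawing C3-H4 and O6-H1 form, and Ir4-H4 and N1-H1 break.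

The forecaster had the structures, the type of step, the method and a remark on the start, but no number. The forecaster took the metal for a saturated, electron-rich hydride, with the methylated ring pushing density onto Ir4 and making H4 strongly hydridic, and took H1 for acidic because N1 is bound to the metal. From this the forecaster reasoned toward a concerted but asynchronous transfer in which the ketone stayed off the metal, O6 first accepted a hydrogen bond from H1, H4 then moved to C3, and H1 followed toward O6. The ketone seemed a modest acceptor, with its conjugation to the fused benzene ring partly lost and the arm on the neighbouring carbon slightly hindering the approach, while the basic piperidine nitrogen could deepen the start by competing for H1. Even so, it expected the strong hydride donor and the preorganised hydrogen bond to keep the barrier low. The end was pictured as a formally unsaturated metal relieved by donation from the amido nitrogen and the alkoxide oxygen, with the new bonds roughly offsetting what was lost, which left the step slightly uphill. With that near balance and a hydridic donor, the forecaster placed hydride transfer at the saddle well advanced but unfinished.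

Now the calculation. OrbMol v2 was fitted to ωB97M-V/def2-TZVPD; a small network taught at that level on similar steps corrected its electronic energies. How far up does the path go? Barriers count from the starting form, as gas-phase electronic energy. Your step passes through a saddle point 18.4 kcal/mol above the start. The start is one located arrangement of the partners, in one conformer, which need not be the lowest. The guess for the barrier, 10.0 kcal/mol, turned out 8.4 kcal/mol too low. Zero-point energy is missing from the electronic energies, while a hydrogen moves in this step. And the end? The step ends 4.6 kcal/mol above its start. You also get a barrier of 13.8 kcal/mol for the way back. The guess of 1.0 kcal/mol for the end minus the start was 3.6 kcal/mol too low.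

What does the saddle look like? The hydride still bridges metal and carbon at the transition state, nearer to carbon, while the proton is on the move. In the starting form Ir4-H4 is 1.60 Å, at the top of the barrier 1.90 Å. For Ir4-H4 at the transition state the forecast came to 1.74 Å, 0.16 Å too short. C3-H4 moves from 1.22 Å at the top of the barrier to 1.10 Å in the final form. On C3-H4 in the transition structure the forecaster said 1.55 Å, which is 0.33 Å too long. The angle Ir4-H4-C3 is 154° at the top of the barrier. N1-H1 runs from 1.02 Å in the starting form to 1.17 Å at the top of the barrier. O6-H1 is 0.98 Å in the final form. O6-C3 is 1.21 Å in the starting form, 1.32 Å at the top of the barrier and 1.41 Å in the final form. What about the ligand on the metal? Ir4-N1 goes from 2.16 Å in the starting form to 2.10 Å at the top of the barrier and to 1.96 Å in the final form. Ir4-O5 goes from 2.06 Å in the starting form to 2.01 Å at the top of the barrier and to 1.97 Å in the final form. The saddle-point length of O6-H1 is left out, as the method fixes it less well.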